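On the ring `[cH:1]1[cH:3][n:11][n:4][cH:2][n:7]1`, C2 stands between two nitrogens, N4 and N7, and carries one hydrogen. C3 has one nitrogen neighbour, N11, and one carbon neighbour, C1. On the alkene `c1ccc(C[CH:5]=[CH2:9])cc1`, C5 carries the benzyl group and C9 is a bare methylene end.

The adduct drawn is `c1ccc(C[C@@H:5]2[C@@H:3]3[CH:1]=[N:7][C@@H:2]([N:4]=[N:11]3)[CH2:9]2)cc1`. C3-C5 and C2-C9 are the two new bonds. C5-C9 drops to a single bond, and N11 and N4 stay in the adduct as a double-bonded bridge between C2 and C3. C1-N7 is a double bond in the adduct as drawn, and C1 keeps its hydrogen.

The step drawn here, read from left to right, is a Diels-Alder reaction of an azine with an alkene or allene.

The forecaster reasoned that C2 would be the most electron-deficient ring carbon, with C3 less depleted. It reasoned that C9 would carry the larger share of the nucleophilic character of the alkene. Such a pairing should let C2-C9 change before C3-C5. The forecaster expected a single transition state and no intermediate, a path in one stage. That transition state should lie central on the path. The forecaster reasoned that a ring without strong withdrawing groups and an alkene without a heteroatom donor would narrow the frontier orbital gap only in part, and it expected the barrier to reflect that gap.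

Now the energies and the bonds. Energies are given in electronic energy at B3LYP-D3(BJ)/def2-SVP in the gas phase and a barrier is counted from the complex of the two partners, unless something else is named. Bond orders are Wiberg bond orders in the IAO basis. Now for the atoms C3, C5, C2 and C9 on the way up: the point at 24% of the stretch of the path in which the bonds change has an electronic energy at B3LYP-D3(BJ)/def2-SVP in the gas phase of 15.8 kcal/mol above the complex of the two partners, with 2.50 Å for C3-C5 (bond order 0.11), 2.39 Å for C2-C9 (0.13).

Where does the transition state lie? 53% of the stretch of the path in which the bonds change lies before the transition state. The blind forecast that the transition state would be central holds: early or late is judged here by the bond orders: on average the two forming bonds have come 42% of their way at the transition state (early under 40%, late over 60%), which makes it central; the place on the way, in per cent of the stretch, is a second measure.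

How high is it? The calculation gives a barrier of 24.5 kcal/mol above the complex of the two partners, in electronic energy at ωB97M-V/def2-TZVP//B3LYP-D3(BJ)/def2-SVP in the gas phase. The path itself carries a barrier of 22.6 kcal/mol above the complex of the two partners, in electronic energy at B3LYP-D3(BJ)/def2-SVP in the gas phase. The blind forecast of 26.0 kcal/mol for the barrier in electronic energy above the complex of the two partners at B3LYP-D3(BJ)/def2-SVP in the gas phase was 3.4 kcal/mol too high.

How many stages does the path take? The blind forecast that the path would run in one stage holds: the path runs in one stage.

Do C2-C9 and C3-C5 change together or one after the other? C2-C9 reaches half of its change at 56% of the stretch of the path in which the bonds change, and C3-C5 reaches half of its change at 61% of that stretch. The blind forecast that C2-C9 would change before C3-C5 along the path stays open: the calculation does not settle it.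

Beyond the transition state, C3 and C5, C2 and C9 remain the atoms to watch: the point at 99% of the stretch of the path in which the bonds change has an electronic energy at B3LYP-D3(BJ)/def2-SVP in the gas phase of 3.7 kcal/mol below the complex of the two partners, with 1.72 Å for C3-C5 (bond order 0.86), 1.62 Å for C2-C9 (0.91). From the point at 99% of that stretch the energy has 5.6 kcal/mol yet to fall to the minimum at the product end of the path. The step has a reaction energy of -9.3 kcal/mol between the minima at the two ends of the path, in electronic energy at B3LYP-D3(BJ)/def2-SVP in the gas phase. On the same geometries the more reliable ωB97M-V/def2-TZVP gives this step a reaction energy of -14.6 kcal/mol.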